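Student: How high is the barrier for this hydrogen shift, and how does the number depend on the level that is named with it?

Tutor: Let us begin with the structures. The reactant `Cl[CH2:9]/[CH:7]=[CH:8]\[CH:3]=[CH2:4]` carries chlorine on C9, a saturated carbon that also holds H9. C9 is bonded to C7, C7 is doubly bonded to C8, C8 is singly bonded to C3, and C3 is doubly bonded to the terminal methylene carbon C4. The chain thus has H9 at one end and an open methylene end at the other. In the product `Cl/[CH:9]=[CH:7]\[CH:8]=[CH:3]/[CH3:4]` the former H9 sits on C4, which has become a methyl group, and the chlorine now stands on a double-bonded carbon. Reading the two drawings side by side, H9-C9 breaks and H9-C4 forms. C9-C7 rises to a double bond and C8-C3 rises to a double bond. C7-C8 drops to a single bond and C3-C4 drops to a single bond. One hydrogen changes place and both double bonds shift along the chain in the same step.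

Now your question needs energies, and every energy needs its convention. In what comes next, the level is B3LYP-D3(BJ)/def2-SVP in the gas phase and the energies are given in electronic energy, unless something else is named; a barrier is counted from the reactant at its lowest located minimum. The other levels are single points on the structures optimised there. What does each level give for the climb to the saddle point? What does each give for the energy of the reaction? How large is each shift against the level of the geometry?

Barriers come first: the barrier in electronic energy above the reactant at its lowest located minimum in the gas phase, always with the saddle point and the minima on both sides as optimised at B3LYP-D3(BJ)/def2-SVP, comes to 36.6 kcal/mol at B3LYP-D3(BJ)/def2-SVP, 41.4 kcal/mol at B3LYP/6-31G(d) and 41.1 kcal/mol at ωB97M-V/def2-TZVP.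

Next, the balance between the two dienes. The level of the geometry yields a reaction energy in electronic energy between the separate, relaxed molecules of the two sides at B3LYP-D3(BJ)/def2-SVP in the gas phase that comes to -4.0 kcal/mol. With the same chlorodiene pair one finds a reaction energy in electronic energy between the separate, relaxed molecules of the two sides at B3LYP/6-31G(d)//B3LYP-D3(BJ)/def2-SVP in the gas phase that comes to -2.6 kcal/mol. The third calculation returns a reaction energy in electronic energy between the separate, relaxed molecules of the two sides at ωB97M-V/def2-TZVP//B3LYP-D3(BJ)/def2-SVP in the gas phase that comes to -2.6 kcal/mol.

Finally the shifts, in the same order of levels. For this saddle point, going from B3LYP-D3(BJ)/def2-SVP to B3LYP/6-31G(d)//B3LYP-D3(BJ)/def2-SVP, in electronic energy in the gas phase, raises the barrier, counted from the reactant at its lowest located minimum, by 4.8 kcal/mol. Likewise, going from B3LYP-D3(BJ)/def2-SVP to ωB97M-V/def2-TZVP//B3LYP-D3(BJ)/def2-SVP, in electronic energy in the gas phase, raises the barrier, counted from the reactant at its lowest located minimum, by 4.5 kcal/mol.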